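`O=[N+]([O-])[C@@H]1[C@H](C2CC2)[C@@H:7]2[CH:5]=[CH:6][C@H:3]1[C:4](=O)[O:9]2`

The bonds to be made and broken lie at C3, C4, C5, C6, C7 and O9 in `O=[N+]([O-])[C@@H]1[C@H](C2CC2)[C@@H:7]2[CH:5]=[CH:6][C@H:3]1[C:4](=O)[O:9]2>>O=[C:4]=[O:9].O=[N+]([O-])[C@@H]1[C@H](C2CC2)[CH:7]=[CH:5][CH:6]=[CH:3]1`. As drawn, from left to right, this step is a retro-Diels-Alder loss of carbon dioxide from the bicyclic adduct of a 2-pyrone and an alkene. The left side is a single molecule, `O=[C:4]1[O:9][C@H:7]2[CH:5]=[CH:6][C@@H:3]1[C@H]([N+](=O)[O-])[C@@H]2C1CC1`, a bicyclic lactone whose two bridgehead carbons are C3 and C7. Three bridges join them: the alkene carbons C6 and C5, the lactone link of C4 and O9, and a pair of saturated ring carbons. C3 carries one hydrogen and is bonded to C6, to C4 and to the saturated carbon that bears the nitro group. C7 carries one hydrogen and is bonded to C5, to O9 and to the saturated carbon that bears the cyclopropyl group. C4 is a carbonyl carbon, with a double bond to its unlabelled oxygen and a single bond to O9. The right side holds two molecules: carbon dioxide, `O=[C:4]=[O:9]`, and `O=[N+]([O-])[C@H]1[CH:3]=[CH:6][CH:5]=[CH:7][C@H]1C1CC1`, a six-membered carbocycle with two ring double bonds. C3-C4 breaks and C7-O9 breaks. No bond forms between atoms that are unbonded on the left side. O9-C4 rises to a double bond, and C4 with its two oxygens makes up the carbon dioxide. C3-C6 rises to a double bond, C5-C7 rises to a double bond, and C6-C5 drops to a single bond. The cyclopropyl group is a three-membered ring attached through one of its carbons. All energies are electronic energies in the gas phase; each reaction energy is taken between the separate, relaxed molecules of the two sides; only the level of the energy changes: the geometries are those of B3LYP-D3(BJ)/def2-SVP. This step's reaction energy reads -5.5 kcal/mol at M06-2X/def2-TZVP and -3.7 kcal/mol at ωB97M-V/def2-TZVP; the shift is +1.8 kcal/mol. For this class (384 counted steps), the same change of level shifts the reaction energy by +1.8 kcal/mol in the median, by +1.4 kcal/mol to +2.4 kcal/mol in eight of ten; among those counted, this step lies inside that span. For a further step of this class, the reaction energy at ωB97M-V/def2-TZVP is estimated as the one at M06-2X/def2-TZVP plus 1.8 kcal/mol, give or take 0.6 kcal/mol, that span's farthest reach from its median; the margin tells how well the one level can stand in for the other in this class, not how accurate either is. On this step -5.5 kcal/mol plus 1.8 kcal/mol gives -3.7 kcal/mol, which is the value computed at ωB97M-V/def2-TZVP to the tenth.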